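The two reactions as drawn are `CC(=O)OC[C:1]1=[CH:5][CH:4]=[CH:3][C@@H:7]1[SiH3:2]>>CC(=O)OC[C@@:1]1([SiH3:2])[CH:5]=[CH:4][CH:3]=[CH:7]1` and `F[C:1]1=[CH:5][CH:4]=[CH:3][C@H:7]1[SiH3:2]>>F[C@:1]1([SiH3:2])[CH:5]=[CH:4][CH:3]=[CH:7]1`. The two reactions drawn here belong to one class: read from left to right, each is a [1,5]-sigmatropic shift of a silyl group around a cyclopentadiene ring.

The acetoxymethyl member and the fluoro member differ in one group, the substituent on C1: the acetoxymethyl member bears a methylene carbon linked through oxygen to an acetyl group, and the fluoro member bears a fluorine atom directly. Each reactant is a cyclopentadiene, a five-membered carbon ring made up of C1, C5, C4, C3 and C7. C7 is the one saturated ring atom; it carries a hydrogen and the silyl group, whose silicon is Si2. C1 belongs to the C1-C5 double bond and is joined to C7 by a single bond, and the second ring double bond is C4-C3. In both members the Si2-C1 bond forms and the Si2-C7 bond breaks. C1-C5 drops to a single bond, C4-C3 drops to a single bond, C7-C3 rises to a double bond, and C5-C4 rises to a double bond. The varied group stands on C1, an atom that gains a bond to silicon, next to C7, the atom that loses one. In each product, C1 is the saturated ring atom and holds both the silyl group and the varied group, and C7 is a ring carbon bearing a hydrogen.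

The energies in both media rest on the geometries optimised in the gas phase; all barriers here are electronic energies from one level, B3LYP-D3(BJ)/def2-SVP; two barriers that lie 1.0 kcal/mol or less apart count as too close to call; either member's barrier starts from the reactant at its lowest located minimum. The acetoxymethyl member's barrier stands at 16.6 kcal/mol and the fluoro member's at 19.8 kcal/mol in the gas phase: the acetoxymethyl member has the lower one, by 3.2 kcal/mol. In a conductor-like polarizable continuum model of acetonitrile, the acetoxymethyl member has a barrier of 16.5 kcal/mol and the fluoro member one of 19.8 kcal/mol; the acetoxymethyl member's is the lower by 3.3 kcal/mol. The barriers move by -0.1 kcal/mol for the acetoxymethyl member and by 0.0 kcal/mol for the fluoro member between the gas phase and the conductor-like model of acetonitrile; the gap between the two, counted as the fluoro member's barrier less the acetoxymethyl member's, changes from +3.2 kcal/mol to +3.3 kcal/mol, by 0.1 kcal/mol. With 132 pairs of 107 reactions of this class counted, the same change of medium moves a barrier by 0.1 kcal/mol in the median and a pair's gap by 0.2 kcal/mol, sizes without sign; eight of ten gaps move by 0.5 kcal/mol or less; among the 98 pairs with a called gap in the gas phase the order is the same in the conductor-like model of acetonitrile for 95, the other way round for none and too close to call for 3; this pair is among those counted. Should a further pair of this class come up, the gap in the gas phase stands for the gap in the conductor-like model of acetonitrile, give or take 0.5 kcal/mol in eight cases of ten; a single barrier moves no further here than a gap: 0.1 kcal/mol in the median against 0.2 kcal/mol; how true the continuum model is lies outside these numbers. For this pair the gap's move is 0.1 kcal/mol: within the 0.5 kcal/mol of eight in ten; the pair's order holds: the acetoxymethyl member has the lower barrier in the gas phase and in the conductor-like model of acetonitrile.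

How often such an estimate holds was counted on some computed cases of the class; for further cases it may hold less often.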